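`[CH2:6]=[S+:1][O-:9].C[C:7](C)=[CH:8]c1ccncc1`

Let us start with what hangs on the reacting atoms. On the alkene, C7 carries two methyl groups, and C8 carries one hydrogen and a pyridyl ring. On the sulfine, C6 is a bare methylene end joined to S1, and S1 bears O9, with a formal plus on sulfur and a formal minus on oxygen. We write the step on the board: `[CH2:6]=[S+:1][O-:9].C[C:7](C)=[CH:8]c1ccncc1>>C[C:7]1(C)[CH2:6][S:1][O:9][C@H:8]1c1ccncc1`.

The step drawn here, read from left to right, is a 1,3-dipolar cycloaddition of a sulfine (a thiocarbonyl oxide) to an alkene.

C6-C7 forms and O9-C8 forms, and these close a five-membered ring of C6, S1, O9, C8 and C7. C6-S1 drops to a single bond, and C7-C8 drops to a single bond.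

How hard should this be? The forecaster reasoned that the sulfine should be a reactive partner and the alkene only mildly activated. It reasoned that the pyridyl ring should help polarise the alkene, and that the two methyl groups on C7 should hamper the new bond there. The forecaster judged the barrier by balancing these effects. How much energy might come out? The forecaster expected a clear release, because two new sigma bonds would replace a weak carbon-sulfur pi bond and the alkene pi bond. It thought the lost conjugation with the pyridyl ring, the weak sulfur-oxygen bond and the quaternary carbon would take part of that back.

Now we need a convention for the height: what follows is electronic energy at ωB97M-V/def2-TZVP on geometries from B3LYP-D3(BJ)/def2-SVP in the gas phase wherever nothing else is named, with each barrier counted from the separated molecules. The calculation arrives at a barrier in electronic energy above the separated molecules at ωB97M-V/def2-TZVP//B3LYP-D3(BJ)/def2-SVP in the gas phase that comes to 22.9 kcal/mol. The blind forecast of 19.0 kcal/mol for the barrier in electronic energy above the separated molecules at ωB97M-V/def2-TZVP//B3LYP-D3(BJ)/def2-SVP in the gas phase was 3.9 kcal/mol too low.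

Let us walk through the kinds of energy from there. Next on the board stands a barrier in electronic energy with zero-point energy above the separated molecules at ωB97M-V/def2-TZVP//B3LYP-D3(BJ)/def2-SVP in the gas phase that comes to 24.6 kcal/mol. Beside it we write a barrier in enthalpy above the separated molecules at ωB97M-V/def2-TZVP//B3LYP-D3(BJ)/def2-SVP in the gas phase that comes to 23.9 kcal/mol. The following entry is a barrier in free energy (harmonic, 1 atm) above the separated molecules at ωB97M-V/def2-TZVP//B3LYP-D3(BJ)/def2-SVP in the gas phase that comes to 37.5 kcal/mol. Treating the low modes differently, we reach a barrier in free energy (low modes after Grimme, 1 atm) above the separated molecules at ωB97M-V/def2-TZVP//B3LYP-D3(BJ)/def2-SVP in the gas phase that comes to 38.0 kcal/mol.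

A standard state is simply the reference concentration at which the molecules are counted: a fixed pressure for a gas, a fixed molarity for dissolved species. Changing it in the harmonic treatment, we arrive at a barrier in free energy (harmonic, 1 M) above the separated molecules at ωB97M-V/def2-TZVP//B3LYP-D3(BJ)/def2-SVP in the gas phase that comes to 35.6 kcal/mol. Our last entry for the climb is a barrier in free energy (low modes after Grimme, 1 M) above the separated molecules at ωB97M-V/def2-TZVP//B3LYP-D3(BJ)/def2-SVP in the gas phase that comes to 36.1 kcal/mol.

That leaves the question of where the step leads. The step has a reaction energy in electronic energy between the separate, relaxed molecules of the two sides at ωB97M-V/def2-TZVP//B3LYP-D3(BJ)/def2-SVP in the gas phase that comes to -35.6 kcal/mol. The blind forecast of -27.0 kcal/mol for the reaction energy in electronic energy between the separate, relaxed molecules of the two sides at ωB97M-V/def2-TZVP//B3LYP-D3(BJ)/def2-SVP in the gas phase was 8.6 kcal/mol too high. The path has a reaction energy in electronic energy between the minima at the two ends of the path at ωB97M-V/def2-TZVP//B3LYP-D3(BJ)/def2-SVP in the gas phase that comes to -29.9 kcal/mol. We also note a reaction energy in electronic energy between the minima at the two ends of the path at B3LYP-D3(BJ)/def2-SVP in the gas phase that comes to -35.0 kcal/mol.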